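In the diene `C/[CH:3]=[CH:6]/[CH:2]=[CH:4]/CO`, a methyl group sits on the terminal carbon C3 and a hydroxymethyl group sits on the terminal carbon C4, with C6 and C2 between them. In the aldehyde `FC[CH:5]=[O:9]`, a fluoromethyl group stands on the carbonyl carbon C5, which is double-bonded to O9. The two molecules can join in two ways, and each way closes a ring of six atoms that contains one oxygen. On path 4 and path 3, C4-C5 forms and C3-O9 forms, as drawn in `C/[CH:3]=[CH:6]/[CH:2]=[CH:4]/CO.FC[CH:5]=[O:9]>>C[C@@H:3]1[CH:6]=[CH:2][C@H:4](CO)[C@H:5](CF)[O:9]1`. On path 1 and path 2, C3-C5 forms and C4-O9 forms, as drawn in `C/[CH:3]=[CH:6]/[CH:2]=[CH:4]/CO.FC[CH:5]=[O:9]>>C[C@H:3]1[CH:6]=[CH:2][C@@H:4](CO)[O:9][C@H:5]1CF`. Within each of these pairs the new bonds are the same, and the transition state is endo on path 3 and path 1 and exo on path 4 and path 2. In every path C2-C6 rises to a double bond, C4-C2 drops to a single bond, C6-C3 drops to a single bond and C5-O9 drops to a single bond.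

From the structures the forecaster reasoned that the methyl group on C3 would act as a donor. It reasoned that this donor would push the nucleophilic character to the opposite terminus, C4. The hydroxymethyl group on C4 was thought to be a weaker perturbation that would leave this pattern in place. The forecaster judged that C5 would be the electrophilic site of the aldehyde. The forecaster expected that pairing C4 with C5 and C3 with O9 would give path 3 and path 4 the lower barriers. It thought that path 1 and path 2 would be electronically mismatched. The endo form should lie slightly below the exo form in each pair. The forecaster expected that the barriers would rise in the order path 3, path 4, path 1, path 2.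

The level is ωB97M-V/def2-TZVP//B3LYP-D3(BJ)/def2-SVP in the gas phase, the energies are given in electronic energy and a barrier is counted from the separated molecules, unless something else is named. The blind forecast that the barriers would rise in the order path 3, path 4, path 1 and path 2 does not hold: in rising order of the barrier in electronic energy above the separated molecules at ωB97M-V/def2-TZVP//B3LYP-D3(BJ)/def2-SVP in the gas phase: path 3, 16.9 kcal/mol; path 1, 18.1 kcal/mol; path 4, 20.8 kcal/mol, and path 2, 21.0 kcal/mol, about the same. Path 3 is favoured over path 1, of the paths computed, and the barrier in electronic energy above the separated molecules at ωB97M-V/def2-TZVP//B3LYP-D3(BJ)/def2-SVP in the gas phase of path 3 lies 1.2 kcal/mol below that of path 1. Path 3 and path 4 share their new bonds and differ as endo and exo: the barrier in electronic energy above the separated molecules at ωB97M-V/def2-TZVP//B3LYP-D3(BJ)/def2-SVP in the gas phase of path 3 lies 3.9 kcal/mol below that of path 4. Path 3 and path 2 differ in their new bonds and in their shape: the barrier in electronic energy above the separated molecules at ωB97M-V/def2-TZVP//B3LYP-D3(BJ)/def2-SVP in the gas phase of path 2 lies 4.1 kcal/mol above that of path 3. Over all four paths the calculation has a range of 4.1 kcal/mol between the lowest and the highest value of the barrier in electronic energy above the separated molecules at ωB97M-V/def2-TZVP//B3LYP-D3(BJ)/def2-SVP in the gas phase in the series.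

What do the transition states look like? By bond order is meant the Wiberg bond order in the IAO basis, by charge the IAO charge, at B3LYP-D3(BJ)/def2-SVP. At each transition state the reacting atoms form a ring of six atoms, and the transition state is central in all four paths. Taking the new bonds in turn, C4-C5 stands at 48% of its change in bond order at the transition state of path 4, and C3-O9 stands at 33% of its change in bond order. The endo counterpart has the same pair of bonds: C4-C5 stands at 48% of its change in bond order at the transition state of path 3, and C3-O9 stands at 34% of its change in bond order. With the other two new bonds, C3-C5 stands at 48% of its change in bond order at the transition state of path 1, and C4-O9 stands at 33% of its change in bond order. Its exo counterpart has that pair as well: C3-C5 stands at 47% of its change in bond order at the transition state of path 2, and C4-O9 stands at 35% of its change in bond order.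

The charges on the four bonding atoms can be set side by side across the paths. On path 4 the carbon atoms of the new bond are C4 with a charge of -0.16 e at the transition state of path 4 and C5 with a charge of 0.15 e. The remaining two atoms on that path are C3 with a charge of 0.04 e and O9 with a charge of -0.48 e. On path 3 the carbon atoms of the new bond are C4 with a charge of -0.16 e at the transition state of path 3 and C5 with a charge of 0.14 e. The remaining two atoms there are C3 with a charge of 0.03 e and O9 with a charge of -0.47 e. On path 1 the carbon atoms of the new bond are C3 with a charge of -0.12 e at the transition state of path 1 and C5 with a charge of 0.15 e. Its remaining two atoms are C4 with a charge of 0.00 e and O9 with a charge of -0.49 e. On path 2 the carbon atoms of the new bond are C3 with a charge of -0.13 e at the transition state of path 2 and C5 with a charge of 0.13 e. Its remaining two atoms are C4 with a charge of 0.01 e and O9 with a charge of -0.47 e.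

The same four paths come to a second set of barriers. Path 4 has a barrier of 13.7 kcal/mol in electronic energy above the separated molecules at B3LYP-D3(BJ)/def2-SVP in the gas phase on path 4. Path 3 has a barrier of 9.1 kcal/mol in electronic energy above the separated molecules at B3LYP-D3(BJ)/def2-SVP in the gas phase on path 3. Path 1 has a barrier of 11.3 kcal/mol in electronic energy above the separated molecules at B3LYP-D3(BJ)/def2-SVP in the gas phase on path 1. Path 2 has a barrier of 13.4 kcal/mol in electronic energy above the separated molecules at B3LYP-D3(BJ)/def2-SVP in the gas phase on path 2.

Now the products on each path. Path 4 has a reaction energy of -30.6 kcal/mol in electronic energy between the separate, relaxed molecules of the two sides at ωB97M-V/def2-TZVP//B3LYP-D3(BJ)/def2-SVP in the gas phase on path 4. Path 3 has a reaction energy of -31.8 kcal/mol in electronic energy between the separate, relaxed molecules of the two sides at ωB97M-V/def2-TZVP//B3LYP-D3(BJ)/def2-SVP in the gas phase on path 3. Path 1 has a reaction energy of -31.1 kcal/mol in electronic energy between the separate, relaxed molecules of the two sides at ωB97M-V/def2-TZVP//B3LYP-D3(BJ)/def2-SVP in the gas phase on path 1. Path 2 has a reaction energy of -29.8 kcal/mol in electronic energy between the separate, relaxed molecules of the two sides at ωB97M-V/def2-TZVP//B3LYP-D3(BJ)/def2-SVP in the gas phase on path 2.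

Does the reaction energy go along with the barrier here?

Among the four paths, in every pair that differs in both, the lower barrier in electronic energy above the separated molecules at ωB97M-V/def2-TZVP//B3LYP-D3(BJ)/def2-SVP in the gas phase goes with the lower reaction energy between the separate, relaxed molecules of the two sides; in two further pairs the barrier differs though the reaction energy does not.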